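`[CoH:3]<-1(<-[CH2:1]=[CH:2]1[C@]1([C@H](O)[C@H](O[C@H]1n1cnc2c1ncnc2N)CO)O)(<-[C-]#[O+])(<-[C-:4]#[O+])<-[C-]#[O+]`

Carbonyl groups, the hydride H3 and the alkene C2-C1 sit on Co3. I see C2 joined to a five-membered sugar ring that carries adenine. I write out the step for this cobalt hydride alkene complex: `[CoH:3]<-1(<-[CH2:1]=[CH:2]1[C@]1([C@H](O)[C@H](O[C@H]1n1cnc2c1ncnc2N)CO)O)(<-[C-]#[O+])(<-[C-:4]#[O+])<-[C-]#[O+]>>[Co:3](<-[C-]#[O+])([C@H:2]([CH3:1])[C@@]1(O)[C@@H]([C@@H](CO)O[C@H]1n1c2ncnc(c2nc1)N)O)(<-[C-]#[O+])<-[C-:4]#[O+]`. The step is a hydride shift from cobalt to the end carbon of a bound alkene. At the start Co3 bears three carbon monoxide ligands. On Co3, C4 starts opposite H3, and at the end it stands beside H3. The neural network potential OrbMol v2 supplied energies and geometries; OrbMol v2 approximates ωB97M-V/def2-TZVPD, and a small network trained at that level on similar steps corrected geometries and energies alike. The complex was computed as a singlet throughout. One arrangement of the ligands was computed.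

The forecaster was given the drawing, the kind of step, the method and a note on the starting form, but no number. The forecaster judged that the alkene had to turn first, at the cost of some back-donation from the metal, and it built that turning into the barrier. It reasoned that a weak, fairly acidic metal-hydrogen bond on a late metal with pi-accepting carbonyls made the migration itself cheap. It expected the tertiary carbinol carbon beside the new metal-carbon bond to add crowding and an electron-withdrawing oxygen, which pushed the barrier up a little. It judged the product an electron-deficient alkyl tricarbonyl with an open site, and it reasoned that a new methyl hydrogen or the neighbouring hydroxyl oxygen partly filled the vacancy. The forecaster expected a mildly uphill step. It pictured a late-looking, hydride-like four-centre saddle point, with H3 still held near cobalt and the metal-hydrogen bond stretched little before the transfer.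

I turn to what the calculation found. C1-H3 forms while Co3-H3 and Co3-C1 turn into an agostic contact. It is not drawn, but at the end H3 and C1 are still held by Co3, an agostic contact. How far has H3 travelled toward C1? At the top C1-H3 is 1.62 Å, at the finish 1.16 Å. The forecast of 1.70 Å for C1-H3 at the saddle point ended up 0.08 Å too long. What happens to the hydride on the metal? Co3-H3 moves from 1.47 Å at the outset to 1.49 Å at the top and to 1.75 Å at the finish. On Co3-H3 at the transition state the forecaster offered 1.54 Å, which is 0.05 Å too long. And the hold on the end carbon? Co3-C1 runs from 2.06 Å through 2.09 Å at the top to 2.20 Å. I move to the other alkene carbon. Co3-C2 is 2.05 Å at the top and 1.96 Å at the finish. C2-C1 comes to 1.41 Å at the top, against 1.40 Å at the outset and 1.51 Å at the finish. How far has the alkene turned? The alkene starts turned across the bond from Co3 to H3 and has not fully lined up at the transition state. I check the carbonyl carbon too. Co3-C4 goes from 1.84 Å through 1.80 Å at the top to 1.79 Å. The angle Co3-H3-C1 is 84° at the top, and the angle C2-Co3-H3 measures 84° at the top.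

Now I want the energies. Counting starts at the starting form, in gas-phase electronic energy. I find a climb of 9.7 kcal/mol to the saddle point. The path was followed from one starting conformer. For the barrier the guess stood at 12.0 kcal/mol, 2.3 kcal/mol too high. The step ends 3.6 kcal/mol below its start, and I read off a barrier that comes to 13.3 kcal/mol for the way back. On end minus start the forecaster named 5.0 kcal/mol, which is 8.6 kcal/mol too high. Electronic energies hold no zero-point energy, and a hydrogen moves in this step. No other reactive group of the molecule was tried. Just this one step of the cycle was computed. The calculation did not choose which carbon ends on cobalt; the drawing set it.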